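Student: In `[H]/N=[N+](/[C-]=C)C(=C)C` the isopropenyl group ends up on carbon in `[H]/N=N/C(=C)C(=C)C`; how does it get there?

Tutor: Let us turn that into one pointed question: what does the transition state look like when a carbon substituent moves from a nitrogen to the atom next door, and what does the move cost?

Start with the labelled drawing, `[H]/[N:9]=[N+:5](/[C-:2]=C)[C:3](=C)C>>[H]/[N:9]=[N:5]/[C:2](=C)[C:3](=C)C`. N5 carries a formal positive charge and three neighbours: the imino nitrogen N9, the vinyl carbon C2 with its formal negative charge, and C3, the central carbon of the isopropenyl group. In the product N5 is neutral, and C3 is attached to C2. So one bond, C2-C3, forms, and one bond, C3-N5, breaks. C2 and N5 are already joined to each other, so the migrating carbon C3 makes a three-membered ring with them at the transition state. N9 stands outside that ring.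

How far apart are the atoms while C3 is in transit? C3 sets out from a C3-N5 distance of 1.47 Å at the reactant end of the path. The optimised saddle point has 1.84 Å for C2-C3 and 1.63 Å for C3-N5 at the transition state. The new bond ends at a C2-C3 distance of 1.49 Å at the product end of the path.

Distances are one gauge; how far has each bond come in its bond order? A word on definitions: charges are IAO charges and bond orders are Wiberg bond orders in the IAO basis. By that gauge, C2-C3 stands at 44% of its change in bond order at the transition state, and C3-N5 stands at 30% of its change in bond order. Is there a pause somewhere in the transfer? The computed path says that along the path the bonds change in one stage. Where between the two ends does the top lie? Here the saddle point is early.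

What happens to the formal charges that the drawing places on C2 and N5? The carbon starts with -0.08 e on C2 at the reactant end of the path and has 0.08 e on C2 at the transition state. The nitrogen starts with 0.16 e on N5 at the reactant end of the path and has 0.06 e on N5 at the transition state.

Which motion carries the molecule over the top? The saddle point has a single imaginary frequency of 646i cm-1, and in it C2-C3 makes up 67% of the stretching of the two forming and breaking bonds in the imaginary mode.

Now the energies, with the convention stated once: unless something else is named, an energy here is an electronic energy at B3LYP-D3(BJ)/def2-SVP in the gas phase, and a barrier is counted from the minimum at the reactant end of the path. Where does the step end? The calculation finds a reaction energy of -45.5 kcal/mol in electronic energy between the minima at the two ends of the path at B3LYP-D3(BJ)/def2-SVP in the gas phase. And how high is the climb that stands in front of it? For that, keeping the structures of the saddle point and of the minima on both sides as B3LYP-D3(BJ)/def2-SVP gave them, the barrier in electronic energy above the minimum at the reactant end of the path in the gas phase is 30.7 kcal/mol at B3LYP-D3(BJ)/def2-SVP, 30.9 kcal/mol at M06-2X/def2-TZVP and 32.1 kcal/mol at ωB97M-V/def2-TZVP.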